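Let us look at the groups on the reacting atoms in `CC(=O)/[CH:4]=[N+:8](/C)[O-:5].c1cc(C[C:3]#[CH:6])co1>>CC(=O)[C@H:4]1[N:8](C)[O:5][C:3](Cc2ccoc2)=[CH:6]1`. C4 carries an acetyl group and a hydrogen, and it is double-bonded to N8. N8 bears a methyl group and O5, with a formal plus charge on N8 and a formal minus charge on O5. On the other partner, C6 is the terminal alkyne carbon with its hydrogen, and C3 carries a methylene group joined to a furan ring.

The step drawn here, read from left to right, is a 1,3-dipolar cycloaddition of a nitrone to an alkyne.

Reading the drawing across, we see that C4-C6 and O5-C3 form as new bonds. C4-N8 drops to a single bond. C6-C3 is a triple bond on the left and a double bond on the right. The product holds a ring of five atoms: C4, N8, O5, C3 and C6.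

How high should the climb be? The forecaster reasoned that the acetyl group would make the nitrone a better electron acceptor. It expected an ordinary, mildly electron-rich alkyne. The forecaster argued that alkynes would be poorer partners than alkenes because the in-plane distortion would cost more. The furylmethyl group should offer no strong electronic help.

And the end of the path? The forecaster reasoned that two pi bonds would become two sigma bonds. It judged that neither the new ring nor the acetyl group would take much of that gain away.

Now we need an energy, so let us agree on terms: unless something else is named, an energy here is an electronic energy at ωB97M-V/def2-TZVP on geometries from B3LYP-D3(BJ)/def2-SVP in the gas phase and a barrier is counted from the separated molecules. The climb to the saddle point comes out as a 9.9 kcal/mol barrier above the separated molecules, in electronic energy at ωB97M-V/def2-TZVP//B3LYP-D3(BJ)/def2-SVP in the gas phase. The blind forecast of 14.0 kcal/mol for the barrier in electronic energy above the separated molecules at ωB97M-V/def2-TZVP//B3LYP-D3(BJ)/def2-SVP in the gas phase came out 4.1 kcal/mol too high.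

We keep the same saddle point and change the kind of energy on the board. Next we write a 10.8 kcal/mol barrier above the separated molecules, in electronic energy with zero-point energy at ωB97M-V/def2-TZVP//B3LYP-D3(BJ)/def2-SVP in the gas phase. Beside it goes a 10.4 kcal/mol barrier above the separated molecules, in enthalpy at ωB97M-V/def2-TZVP//B3LYP-D3(BJ)/def2-SVP in the gas phase. Free energy enters as a 24.0 kcal/mol barrier above the separated molecules, in free energy (harmonic, 1 atm) at ωB97M-V/def2-TZVP//B3LYP-D3(BJ)/def2-SVP in the gas phase. A different treatment of the low modes brings us to a 24.8 kcal/mol barrier above the separated molecules, in free energy (low modes after Grimme, 1 atm) at ωB97M-V/def2-TZVP//B3LYP-D3(BJ)/def2-SVP in the gas phase.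

The standard state of a free energy for dissolved species is the fixed reference concentration, a molar one, at which each species is counted. With that reference we write a 22.1 kcal/mol barrier above the separated molecules, in free energy (harmonic, 1 M) at ωB97M-V/def2-TZVP//B3LYP-D3(BJ)/def2-SVP in the gas phase. Its companion on the board is a 23.0 kcal/mol barrier above the separated molecules, in free energy (low modes after Grimme, 1 M) at ωB97M-V/def2-TZVP//B3LYP-D3(BJ)/def2-SVP in the gas phase.

Now we follow the step to its end. The step delivers a reaction energy of -45.1 kcal/mol between the minima at the two ends of the path, in electronic energy at ωB97M-V/def2-TZVP//B3LYP-D3(BJ)/def2-SVP in the gas phase. We also write down a reaction energy of -40.6 kcal/mol between the minima at the two ends of the path, in electronic energy at B3LYP-D3(BJ)/def2-SVP in the gas phase. We then add a reaction energy of -52.8 kcal/mol between the separate, relaxed molecules of the two sides, in electronic energy at ωB97M-V/def2-TZVP//B3LYP-D3(BJ)/def2-SVP in the gas phase. The blind forecast of -38.0 kcal/mol for the reaction energy in electronic energy between the separate, relaxed molecules of the two sides at ωB97M-V/def2-TZVP//B3LYP-D3(BJ)/def2-SVP in the gas phase came out 14.8 kcal/mol too high.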